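`CC(=O)O[C@:5]1(C)[CH2:8][CH:7]=[N:9]1>>CC(=O)O/[C:5](C)=[N:9]/[CH:7]=[CH2:8]`

`C[C@@:5]1(C=O)[CH2:8][CH:7]=[N:9]1>>C/[C:5](C=O)=[N:9]\[CH:7]=[CH2:8]`

The two reactions shown share their class: either one, taken from left to right as drawn, is a four-electron ring opening of a 1-azetine. The acetoxy member and the formyl member share a four-membered ring on the left-hand side, made up of C5, C8, C7 and N9, with a double bond between C7 and N9. On the right-hand side of each stands an open chain, with C8 as its methylene end and N9 linking C7 to C5. The C8-C5 bond breaks in both reactions, and no new bond joins a fresh pair of atoms. C8-C7 rises to a double bond, N9-C5 rises to a double bond, and C7-N9 drops to a single bond. The changed group sits on C5, an atom whose bonds change, on both sides of each reaction. The acetoxy member carries there an acetoxy group, attached through an oxygen atom; the formyl member carries a formyl group, attached through its carbon atom.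

Both reaction energies are defined alike: the difference between the reactant and the product, each at its lowest located minimum, with the left-hand side subtracted; lower means further towards the negative; at 1.0 kcal/mol or less apart, two reaction energies are too close to call; only the kind of energy changes; level and medium stay B3LYP-D3(BJ)/def2-SVP and the gas phase; structures are not part of the comparison: reactants and products are those of B3LYP-D3(BJ)/def2-SVP, and so are the harmonic frequencies; in the zero-point-corrected energy each molecule's electronic energy is raised by the zero-point energy of its harmonic vibrations. The reaction energies in electronic energy are -10.4 kcal/mol (the acetoxy member) and -13.2 kcal/mol (the formyl member); the formyl member's reaction energy is the lower of the two, by 2.8 kcal/mol. The acetoxy member's reaction energy in the zero-point-corrected energy amounts to -11.6 kcal/mol, the formyl member's to -13.7 kcal/mol; the formyl member's reaction energy is the lower of the two, by 2.1 kcal/mol. The difference, the formyl member's reaction energy less the acetoxy member's, is what a formal exchange would cost or give: the formyl member's reaction forwards together with the acetoxy member's backwards. The acetoxy member's reaction energy shifts by -1.2 kcal/mol between electronic energy and the zero-point-corrected energy; the formyl member's shifts by -0.5 kcal/mol; with its sign, the difference is -2.8 kcal/mol before and -2.1 kcal/mol after the change, 0.7 kcal/mol apart. For 313 pairs from 264 reactions of the class, one reaction energy shifts by 0.9 kcal/mol and a pair's difference by 0.2 kcal/mol (median sizes); in eight pairs out of ten the difference changes by 0.3 kcal/mol at most; 232 pairs can be ranked in electronic energy, and in the zero-point-corrected energy the ranking is unchanged in 228, reversed in none and lost, as too close, in 4; this pair was itself counted. In the case of one more pair from this class, take the difference in the zero-point-corrected energy to be its value in electronic energy: within 0.3 kcal/mol of that value eight times out of ten; the lower member stays the lower in 228 of 232 pairs that can be ranked; one reaction energy alone shifts by 0.9 kcal/mol in the median, at least double the 0.2 kcal/mol of a difference; what is measured is the change of the kind of energy, not the error of the harmonic treatment. For this pair the rule is off by 0.7 kcal/mol, a miss outside the 0.3 kcal/mol that covers eight pairs in ten; in electronic energy as in the zero-point-corrected energy, the lower reaction energy belongs to the formyl member.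

How often such an estimate holds was counted on some computed cases of the class; for further cases it may hold less often.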